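`c1ccc2c(c1)[cH:3][c:2]([C:7]([N:4]1[CH2:1]c3n(C[CH2:5]1)cc(C(=O)NO)n3)=[O:6])s2`

On the carbonyl carbon C7 sit the oxygen O6 and a benzothiophene ring, joined through C2, whose neighbours are C3 and the ring sulfur. On N4 sit the methylenes C1 and C5, both members of a six-membered ring fused to an imidazole. C1 is bonded to an imidazole carbon, while C5 leads through a further methylene to an imidazole nitrogen, and a hydroxamic acid hangs from the far side of the imidazole.

`c1ccc2c(c1)[cH:3][c:2]([C:7]([N:4]1[CH2:1]c3n(C[CH2:5]1)cc(C(=O)NO)n3)=[O:6])s2`

The moving part is C7-N4, the bond joining these two sets of groups. What happens here is a rotation around the bond from carbon to nitrogen in a tertiary amide. Start and end are drawn alike, and every bond survives the step. Both geometries and energies come from OrbMol v2, which is a neural network potential.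

The forecaster was given the kind of step, the drawing and a short note on the start, and no number. It reasoned that C7-N4 held partial double character because the lone pair on N4 fed the carbonyl, and that the bond would stretch once the nitrogen plane turned away at the saddle point and N4 pyramidalised. It judged that the electron-rich benzothiophene ring already competed with the nitrogen for the carbonyl's demand, and that contact between this ring and the flanking methylenes unsettled the planar start, both lowering the barrier. It added that the electron-poor imidazole carbon attached to C1 trimmed the donor power of N4, while the six-membered ring tied back the substituents and eased pyramidalisation. It took the two rotamers to be nearly equal in energy and dismissed the remote hydroxamic acid. It also reasoned that the gas phase offered nothing to stabilise the polar planar form, which brought the barrier down further, and it then committed to a single figure.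

Barriers start from the starting form, in gas-phase electronic energy. How tall is the barrier? The calculation shows a saddle point 9.5 kcal/mol above the start. The path was traced from a single starting conformer. Set against that figure, on the barrier the forecaster said 14.5 kcal/mol, which is 5.0 kcal/mol too high. How do the two ends compare? The end minus the start comes to -0.3 kcal/mol, and the two count as level.

Which group faces the carbonyl oxygen at each end? In the first minimum C1 stands on the side of O6, and in the second minimum C5 does. The torsions trace the path: the torsion angle O6-C7-N4-C1 goes from about 0° in the first minimum to 60° in the transition state and to about 180° in the second minimum, and the torsion O6-C7-N4-C5 moves from about -150° in the first minimum to -62° at the saddle point and to about -15° in the second minimum. At the saddle point both groups on N4 lean toward O6, one on each face of the carbonyl plane.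

What happens to the axis itself? In the first minimum C7-N4 is 1.37 Å, at the saddle point 1.45 Å, in the second minimum 1.37 Å. For the axis at the transition state the guess, 1.45 Å, equals what was computed. How does the nitrogen respond? In the first minimum the angle sum at N4 is 355°, at the transition state about 330°, in the second minimum 358°. Just one of the two paths over the top was followed. What of the other bonds at C7? C7-O6 stands at 1.21 Å at the saddle, against 1.22 Å in the first minimum and 1.22 Å in the second minimum, and C7-C2 is 1.46 Å at the transition state, against 1.49 Å in the first minimum and 1.49 Å in the second minimum. Does the benzothiophene ring take part? A turn about C7-C2 comes with the motion: in the first minimum the twist about C7-C2 (zero when flat) is about 40°, at the saddle point about 0°, in the second minimum about 50°. What stands behind these numbers? OrbMol v2 was trained to match ωB97M-V with def2-TZVPD.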